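`COC(OC)[C@H:3](C)[OH:1].FC[CH:6]=[O:8]`

Two partners meet here, and their reacting atoms can be read off the drawing. In the alcohol, C3 bears H3, a methyl group, the hydroxyl oxygen O1 with its H1, and a carbon that carries two methoxy groups. In the aldehyde, C6 is double-bonded to O8, and its neighbour is a methylene carbon bearing fluorine. The step as drawn runs `COC(OC)[C@H:3](C)[OH:1].FC[CH:6]=[O:8]>>COC(OC)[C:3](C)=[O:1].FC[CH2:6][OH:8]`. As drawn, from left to right, this step is an uncatalysed transfer of two hydrogens from an alcohol to a carbonyl group. Two bonds form, H3-C6 and H1-O8, and two break, H3-C3 and O1-H1; C3-O1 rises to a double bond and C6-O8 drops to a single bond.

From these structures the forecaster reasoned that no metal or acid would be there to organise the atoms, and that the two partners would have to line up in a ring while a carbon-hydrogen bond was broken. It reasoned that this demand would set the barrier. The forecaster expected H3 to dominate the transition state, moving as a hydride from C3 to C6. It expected H1 to stay largely on O1 at the saddle and to hop over to O8 afterward. It expected H3-C3 to change before H3-C6. The forecaster concluded that the path would run in two stages, with the proton step as a lagging second phase. The forecaster judged that the transition state would be central because H3 should stand midway between C3 and C6 at the saddle.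

From here on, unless something else is named, barriers are counted from the complex of the two partners and given in electronic energy, in the gas phase, at B3LYP-D3(BJ)/def2-SVP. By bond order is meant the Wiberg bond order in the IAO basis. The bonds to watch are the four at H3 and H1. 1% of the way along the stretch of the path in which the bonds change, the electronic energy at B3LYP-D3(BJ)/def2-SVP in the gas phase lies 10.5 kcal/mol above the complex of the two partners; H3-C6 measures 1.79 Å (bond order 0.08), H1-O8 measures 1.76 Å (0.08), H3-C3 measures 1.11 Å (0.84), O1-H1 measures 0.98 Å (0.79).

Where does the transition state lie? The transition state is reached at 48% of the stretch of the path in which the bonds change. The blind forecast that the transition state would be central holds: at the transition state the four forming and breaking bonds stand, on average, at 47% of their change in bond order; under 40% counts as early and over 60% as late, so it is central; the per cent of the stretch measures something else, the place on the way.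

The height of that saddle is the next matter. The calculation gives a 30.9 kcal/mol barrier in electronic energy above the complex of the two partners at ωB97M-V/def2-TZVP//B3LYP-D3(BJ)/def2-SVP in the gas phase. Beside it stands a 25.1 kcal/mol barrier in electronic energy above the complex of the two partners at B3LYP-D3(BJ)/def2-SVP in the gas phase. The blind forecast of 36.0 kcal/mol for the barrier in electronic energy above the complex of the two partners at B3LYP-D3(BJ)/def2-SVP in the gas phase proved 10.9 kcal/mol too high.

Do H3-C3 and O1-H1 change together or one after the other? Along the path H3-C3 and O1-H1 change together. The blind forecast that the path would run in two stages does not hold: along the path the bonds change in one stage. At H3 itself, at the transition state, H3-C3 and H3-C6 are about equally far along. As for the sequence at H3, the blind forecast that H3-C3 would change before H3-C6 along the path stays open: the calculation does not settle it.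

Turn now to H3-C6 and H1-O8 once more. 49% of the way along the stretch of the path in which the bonds change, the electronic energy at B3LYP-D3(BJ)/def2-SVP in the gas phase lies 25.0 kcal/mol above the complex of the two partners; H3-C6 measures 1.30 Å (bond order 0.51), H1-O8 measures 1.20 Å (0.44), H3-C3 measures 1.38 Å (0.40), O1-H1 measures 1.19 Å (0.43). At 49% of that stretch the path is not yet at its end: the energy there lies 30.0 kcal/mol above the minimum at the product end of the path. The step has a reaction energy of -5.0 kcal/mol in electronic energy between the minima at the two ends of the path at B3LYP-D3(BJ)/def2-SVP in the gas phase.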